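A: We begin at the reactant end of the path, with every bond as drawn: `COC(=O)OC[C:4](COC(=O)OC)=[O+:7][O-:5]>>COC(=O)OC[C:4]1(COC(=O)OC)[O:7][O:5]1`.
B: Read the left side for me.
A: C4 sits at the centre and carries two identical arms. Each arm is a methylene group joined through an oxygen to a carbonate carbon, which bears a double-bonded oxygen and a methoxy group. C4 also has a double bond to O7. O7 carries the positive formal charge. O5 is bonded to O7 alone and carries the negative one.
B: Now the right side.
A: O5 is bonded to both C4 and O7. C4-O5 forms, and C4-O7 drops to a single bond. O5 and O7 stay joined, the two arms stay as drawn, and the formal charges are gone.
B: So the drawn product carries a three-membered ring, and the drawing changes no bond in either arm.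
A: The step drawn here, read from left to right, is a closure of a carbonyl oxide to a dioxirane.
B: One new bond, then, and the drawing alone leaves the path open. Two conventions come next, and then we walk it.
A: The bond orders are of Wiberg's kind, in the IAO basis. The level is B3LYP-D3(BJ)/def2-SVP in the gas phase and the energies are given in electronic energy, unless something else is named; a barrier is counted from the minimum at the reactant end of the path. The path has a single stage.
B: Look at C4 and O5. Where do they stand on the path, and what is the energy there?
A: In the calculation, at 2% of the stretch of the path in which the bonds change the electronic energy at B3LYP-D3(BJ)/def2-SVP in the gas phase is 21.4 kcal/mol above the minimum at the reactant end of the path, with C4-O5 at 2.01 Å (bond order 0.36).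
B: Where does the transition state lie?
A: According to the calculation, the transition state comes at 8% of the stretch of the path in which the bonds change.
B: How high does it stand?
A: The computed step has a barrier in electronic energy above the minimum at the reactant end of the path at B3LYP-D3(BJ)/def2-SVP in the gas phase that comes to 21.6 kcal/mol. Beside it stands a barrier in electronic energy above the minimum at the reactant end of the path at ωB97M-V/def2-TZVP//B3LYP-D3(BJ)/def2-SVP in the gas phase that comes to 19.2 kcal/mol.
B: How far has the bond change come at that saddle point?
A: Judged by how far the bond change has come at the transition state, 12% (under 40% early, over 60% late), the transition state is early; the per cent of the stretch says where it lies on the way, which is another measure.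
B: Where along the stretch is C4-O5 half changed?
A: C4-O5 is half changed at 40% of the stretch of the path in which the bonds change.
B: Stay with the bond C4-O5. What are its length and order further on the path, and the energy?
A: Along the path, at 47% of the stretch of the path in which the bonds change the electronic energy at B3LYP-D3(BJ)/def2-SVP in the gas phase is 14.4 kcal/mol above the minimum at the reactant end of the path, with C4-O5 at 1.76 Å (bond order 0.67). At 47% of that stretch the path is not yet at its end: the energy there lies 34.2 kcal/mol above the minimum at the product end of the path. The calculation gives a -19.8 kcal/mol reaction energy in electronic energy between the minima at the two ends of the path at B3LYP-D3(BJ)/def2-SVP in the gas phase.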